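`Oc1c[nH:2][c:4]([NH2:8])n1`

The ring where everything happens at the saddle point has four atoms: N8, H8, N2 and C4. I read that off the starting structure, `Oc1c[nH:2][c:4]([NH2:8])n1`. C4 is a ring carbon. It carries the exocyclic amino nitrogen N8, and it is bonded to the ring nitrogen N2. H8 sits on N8. N2 already holds a hydrogen of its own.

Now I move the hydrogen. N8-H8 breaks. N2-H8 forms. C4 bridges the two nitrogens, so H8 passes from one neighbour of C4 to the other. That closes the four-membered ring of reacting atoms at the saddle point. The product is `O[C+]1[CH-][NH2+:2][C+:4]([NH-:8])[N-]1`. There N2 bears two hydrogens and a positive formal charge. N8 keeps one hydrogen and is drawn with a negative formal charge. The five-membered ring stays closed throughout, and the hydroxyl group is untouched.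

I commit to that as the step. The whole change is `Oc1c[nH:2][c:4]([NH2:8])n1>>O[C+]1[CH-][NH2+:2][C+:4]([NH-:8])[N-]1`.

Next I need energies, and a convention for them. For the saddle point and the minima on both sides, barriers are counted from the minimum at the reactant end of the path; unless something else is named they are given in electronic energy, in the gas phase, at B3LYP-D3(BJ)/def2-SVP.

How high is the climb for this hydrogen shift? The calculation gives a 70.6 kcal/mol barrier in electronic energy above the minimum at the reactant end of the path at B3LYP-D3(BJ)/def2-SVP in the gas phase. Where does the product end lie? The calculation gives a 38.1 kcal/mol reaction energy in electronic energy between the minima at the two ends of the path at B3LYP-D3(BJ)/def2-SVP in the gas phase.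

That is one level. How far does the number move when the level changes while the geometries stay as they were optimised?

I begin by switching off the dispersion term. The calculation then gives a 71.1 kcal/mol barrier in electronic energy above the minimum at the reactant end of the path at B3LYP/def2-SVP//B3LYP-D3(BJ)/def2-SVP in the gas phase. For the size of that step, at B3LYP-D3(BJ)/def2-SVP, in electronic energy, the D3(BJ) dispersion term moves the barrier, counted from the minimum at the reactant end of the path, by 0.5 kcal/mol, which counts as about the same. The product end comes out as a 38.9 kcal/mol reaction energy in electronic energy between the minima at the two ends of the path at B3LYP/def2-SVP//B3LYP-D3(BJ)/def2-SVP in the gas phase.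

Then I go on to the next level by name. Here the calculation gives a 72.2 kcal/mol barrier in electronic energy above the minimum at the reactant end of the path at M06-2X/def2-TZVP//B3LYP-D3(BJ)/def2-SVP in the gas phase. As for the shift, set against B3LYP-D3(BJ)/def2-SVP, M06-2X/def2-TZVP//B3LYP-D3(BJ)/def2-SVP raises the barrier, counted from the minimum at the reactant end of the path, by 1.6 kcal/mol, both in electronic energy in the gas phase. For the product end I find a 38.0 kcal/mol reaction energy in electronic energy between the minima at the two ends of the path at M06-2X/def2-TZVP//B3LYP-D3(BJ)/def2-SVP in the gas phase.

One level remains. The calculation gives a 71.3 kcal/mol barrier in electronic energy above the minimum at the reactant end of the path at ωB97M-V/def2-TZVP//B3LYP-D3(BJ)/def2-SVP in the gas phase. The product end comes out as a 37.3 kcal/mol reaction energy in electronic energy between the minima at the two ends of the path at ωB97M-V/def2-TZVP//B3LYP-D3(BJ)/def2-SVP in the gas phase. What is the shift this time? In the calculation, set against B3LYP-D3(BJ)/def2-SVP, ωB97M-V/def2-TZVP//B3LYP-D3(BJ)/def2-SVP moves the barrier, counted from the minimum at the reactant end of the path, by 0.7 kcal/mol, which counts as about the same, both in electronic energy in the gas phase.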